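`[H]/[N:9]=[C:4](\C)[N:7]=[C:1](C)[CH3:2]`

Two bonds carry this step: C2-N9 forms and C2-C1 breaks. In the reactant `[H]/[N:9]=[C:4](\C)[N:7]=[C:1](C)[CH3:2]` the methyl carbon C2 is attached to C1, the carbon that is doubly bonded to N7. N7 in turn is singly bonded to C4, and C4 holds the imine nitrogen N9 with its hydrogen. The methyl group thus leaves one end of the chain C1, N7, C4, N9 and arrives at the other end. In the product `C[C-:1]=[N+:7]=[C:4](C)[NH:9][CH3:2]` N9 bears both its hydrogen and the methyl group; C4-N9 drops to a single bond, and C4-N7 rises to a double bond. As drawn, C1 is left with a formal negative charge and N7 with a formal positive one, while the reactant is drawn with no formal charges at all. The whole change is `[H]/[N:9]=[C:4](\C)[N:7]=[C:1](C)[CH3:2]>>C[C-:1]=[N+:7]=[C:4](C)[NH:9][CH3:2]`.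

The saddle point and the minima on either side of it were optimised at B3LYP-D3(BJ)/def2-SVP in the gas phase; every other level treated below is a single point on those structures. What remains open can be put as questions. How high is the barrier for moving a methyl group from carbon to nitrogen along this chain? What does each of the other levels give for it? What does the dispersion term contribute? How large is the energy difference between the charge-separated product and the neutral reactant?

On conventions, what follows is electronic energy at B3LYP-D3(BJ)/def2-SVP in the gas phase wherever nothing else is named, with each barrier counted from the minimum at the reactant end of the path. For the barrier, keeping the structures of the saddle point and of the minima on both sides as B3LYP-D3(BJ)/def2-SVP gave them, the barrier in electronic energy above the minimum at the reactant end of the path in the gas phase is 92.6 kcal/mol at B3LYP-D3(BJ)/def2-SVP, 92.6 kcal/mol at B3LYP/def2-SVP and 99.0 kcal/mol at ωB97M-V/def2-TZVP.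

The reaction energies are taken in the same order of levels. The optimisation level yields a 40.0 kcal/mol reaction energy in electronic energy between the minima at the two ends of the path at B3LYP-D3(BJ)/def2-SVP in the gas phase. With the dispersion term left out, the calculation finds a 39.1 kcal/mol reaction energy in electronic energy between the minima at the two ends of the path at B3LYP/def2-SVP//B3LYP-D3(BJ)/def2-SVP in the gas phase. The third level returns a 46.0 kcal/mol reaction energy in electronic energy between the minima at the two ends of the path at ωB97M-V/def2-TZVP//B3LYP-D3(BJ)/def2-SVP in the gas phase.

There remain the shifts of the barrier against the level of the geometries. As to dispersion, at B3LYP-D3(BJ)/def2-SVP, in electronic energy, the D3(BJ) dispersion term moves the barrier, counted from the minimum at the reactant end of the path, by 0.0 kcal/mol, which counts as about the same. For the third level, going from B3LYP-D3(BJ)/def2-SVP to ωB97M-V/def2-TZVP//B3LYP-D3(BJ)/def2-SVP, in electronic energy in the gas phase, raises the barrier, counted from the minimum at the reactant end of the path, by 6.4 kcal/mol.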